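What happens to the barrier of this ring closure when the tert-butyl group on the alkyne is replaced by a 4-nitrophenyl group?

Let us start with the drawings. The tert-butyl member is drawn as `C[C:1]#[N+:8][CH2-:6].CC(C)(C)[C:7]#[CH:4]>>CC(C)(C)[C:7]1=[CH:4][CH2:6][N:8]=[C:1]1C`. The 4-nitrophenyl member is drawn as `C[C:1]#[N+:8][CH2-:6].O=[N+]([O-])c1ccc([C:7]#[CH:4])cc1>>C[C:1]1=[N:8][CH2:6][CH:4]=[C:7]1c1ccc([N+](=O)[O-])cc1`. Both members start from `[CH2-:6][N+:8]#[C:1]C`, with a methyl group on C1, a methylene end at C6 and N8 between them. The alkyne carries a bare hydrogen on C4, and the group that varies sits directly on C7. C1-C7 forms at that atom, and C6-C4 forms at the other end of the alkyne. Each product is a five-membered ring.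

The forecaster reasoned that the barrier should fall as the alkyne becomes poorer in electrons. The forecaster pictured C6 as the attacking carbon, with its filled orbital meeting the empty orbital of the alkyne. The forecaster expected the nitro group to lower that empty orbital through the ring. It reasoned that the aryl group would also take up the negative charge building on the alkyne fragment. The tert-butyl group would raise that orbital and offer no conjugation, and it would also sit in the path of the new bond at C7. The forecaster concluded that the 4-nitrophenyl member should have the lower barrier, and it judged the gap from what it thought typical of turning an alkyl alkyne into a strongly activated aryl alkyne.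

Unless something else is named, barriers are counted from the separated molecules and given in electronic energy, in the gas phase, at ωB97M-V/def2-TZVP//B3LYP-D3(BJ)/def2-SVP. As to the direction of the change, the blind forecast that the 4-nitrophenyl member would have the lower barrier holds: the barrier in electronic energy above the separated molecules at ωB97M-V/def2-TZVP//B3LYP-D3(BJ)/def2-SVP in the gas phase for the tert-butyl member, 8.5 kcal/mol, is higher than that for the 4-nitrophenyl member, 5.2 kcal/mol. The blind forecast of 5.5 kcal/mol for the gap by which the 4-nitrophenyl member would lie below the other, both barriers taken in electronic energy above the separated molecules at ωB97M-V/def2-TZVP//B3LYP-D3(BJ)/def2-SVP in the gas phase, came out 2.2 kcal/mol too large. In the calculation, the barrier in electronic energy above the separated molecules at ωB97M-V/def2-TZVP//B3LYP-D3(BJ)/def2-SVP in the gas phase of the 4-nitrophenyl member lies 3.3 kcal/mol below that of the tert-butyl member.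

Now look at each transition state. The varied group sits on C7. The bond to ask about next is C1-C7, with C6-C4 beside it. In the optimised structure, C1-C7 at the transition state of the tert-butyl member, 2.56 Å, is longer than C6-C4, 2.41 Å. For the second member, C1-C7 at the transition state of the 4-nitrophenyl member, 2.58 Å, is longer than C6-C4, 2.43 Å. By bond order is meant the Wiberg bond order in the IAO basis, at B3LYP-D3(BJ)/def2-SVP. Side by side, the two members are about the same in the C1-C7 distance, the C6-C4 distance and the mean share of their change in bond order that the two forming bonds have made, all at the transition state. Bond by bond, at the transition state of the tert-butyl member, C6-C4 and C1-C7 are about equally far along. On how evenly the two bonds change, the synchronicity at the transition state of the tert-butyl member, 0.90, is larger than that at the transition state of the 4-nitrophenyl member, 0.70. As for the place on the path, the transition state is early in both members.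

Then comes the end of the step, where the ring is complete, and the reaction energy in electronic energy between the separate, relaxed molecules of the two sides at ωB97M-V/def2-TZVP//B3LYP-D3(BJ)/def2-SVP in the gas phase for the 4-nitrophenyl member, -96.6 kcal/mol, is lower than that for the tert-butyl member, -94.3 kcal/mol. The calculation also has a second pair of barriers: the barrier in electronic energy above the separated molecules at B3LYP-D3(BJ)/def2-SVP in the gas phase for the tert-butyl member, 6.3 kcal/mol, is higher than that for the 4-nitrophenyl member, 1.2 kcal/mol.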